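`COCc1cccc([C:4]#[N+:7][S-:2])c1.Cl[C:6]#[CH:5]>>COCc1cccc(-[c:4]2[n:7][s:2][c:6](Cl)[cH:5]2)c1`

`O=Cc1cccc([C:4]#[N+:7][S-:2])c1.Cl[C:6]#[CH:5]>>O=Cc1cccc(-[c:4]2[n:7][s:2][c:6](Cl)[cH:5]2)c1`

One class holds both reactions shown: taken from left to right as drawn, either one is a 1,3-dipolar cycloaddition of a nitrile sulfide to an alkyne.

The single change between the two reactions is one group on the benzene ring: a methoxymethyl group in the methoxymethyl member, a formyl group in the formyl member. In the methoxymethyl member, that group is a methylene carbon joined through oxygen to a methyl group; in the formyl member, it is a carbon that carries hydrogen and is doubly bonded to oxygen. The left-hand side of each member holds two molecules. One is the aryl nitrile sulfide: the benzene ring carries C4, C4 is triply bonded to N7, and N7 is bonded to S2, with a formal positive charge on N7 and a formal negative charge on S2. The other is chloroacetylene, in which a triple bond joins C5 and C6, with hydrogen on C5 and chlorine on C6. The right-hand side of each member holds one molecule, with a new ring of five atoms: S2, N7, C4, C5 and C6 in that order, free of formal charges. Two bonds form, C4-C5 and S2-C6, and no bond breaks. C4-N7 and C5-C6, triple on the left, stand as ring bonds on the right. On both sides of each member, the changed group sits on the ring carbon meta to the one that carries C4. It stands on no atom whose bonds change and next to none: two ring carbons lie between its point of attachment and C4.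

The four reaction energies are electronic energies, computed for the gas phase; two reaction energies within 1.0 kcal/mol of each other are too close to call; otherwise the more negative one is named as the lower; either member's reaction energy is a difference between the separate, relaxed molecules of the two sides: right-hand side less left-hand side; the structures of reactants and products were optimised once, at B3LYP-D3(BJ)/def2-SVP, and both levels use them.

At B3LYP-D3(BJ)/def2-SVP the methoxymethyl member shows a reaction energy of -84.3 kcal/mol, the formyl member one of -85.7 kcal/mol; the two differ by 1.4 kcal/mol, with the formyl member the lower.

For the reaction energy at B3LYP-D3(BJ)/def2-TZVP the calculation returns -81.8 kcal/mol for the methoxymethyl member and -83.4 kcal/mol for the formyl member; the difference comes to 1.6 kcal/mol, and the lower value belongs to the formyl member.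

The difference, the formyl member's reaction energy less the methoxymethyl member's, is itself a reaction energy: that of a formal exchange, the formyl member's reaction run forwards and the methoxymethyl member's run backwards.

The methoxymethyl member's reaction energy shifts by +2.5 kcal/mol between B3LYP-D3(BJ)/def2-SVP and B3LYP-D3(BJ)/def2-TZVP; the formyl member's shifts by +2.3 kcal/mol; that takes the difference from -1.4 kcal/mol to -1.6 kcal/mol: a change of 0.2 kcal/mol.

Within the class (363 counted pairs from 281 reactions), a reaction energy shifts by 2.7 kcal/mol in the median, a difference by 0.3 kcal/mol (sizes only); eight in ten differences change by 0.7 kcal/mol at most; for the 186 pairs that can be ranked at B3LYP-D3(BJ)/def2-SVP, the ranking at B3LYP-D3(BJ)/def2-TZVP is the same in 179, reversed in none and too close to call in 7; this pair is part of that count.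

Looking ahead to the next pair of this class, take the difference as it stands at B3LYP-D3(BJ)/def2-SVP and use that value at B3LYP-D3(BJ)/def2-TZVP: eight pairs out of ten stay within 0.7 kcal/mol; of the 186 ranked pairs the ranking survives in 179; single reaction energies are shifted at least twice as much, 2.7 kcal/mol against 0.3 kcal/mol in the median; what is measured is the change of level, not the error of either level.

Held against that rule, this pair's difference changes by 0.2 kcal/mol, within the rule's 0.7 kcal/mol; and the formyl member keeps the lower reaction energy from B3LYP-D3(BJ)/def2-SVP to B3LYP-D3(BJ)/def2-TZVP.

How often such an estimate holds was counted on some computed cases of the class; for further cases it may hold less often.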